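Trust only the drawing to begin with: `COc1ccc([C:7]2=[C:6](C)[CH2:1]S[CH2:9]2)cc1>>COc1ccc(-[c:7]2[c:6](C)[cH:1]s[cH:9]2)cc1.[H][H]`. The reactant holds a five-membered ring with one sulfur atom in it. Two methylene carbons, C1 and C9, are each bonded to that sulfur. C1 stands next to C6, which carries a methyl group. C9 stands next to C7, which carries a phenyl ring with a methoxy group at the position opposite the ring junction. C6 and C7 share the double bond of the reactant as drawn.

As drawn, from left to right, this step is a loss of dihydrogen from a five-membered ring (a 1,4-elimination across the ring).

What must happen can be read from the labels. H1 sits on C1 and H9 sits on C9, and the sulfur stands between these two carbons. H1-C1 breaks, C9-H9 breaks, and H1-H9 forms. Each of the two carbons holds a second hydrogen, and the right-hand side shows it staying in place. The methyl group and the methoxyphenyl group keep their carbons. In the ring on the right, C1-C6 and C7-C9 gain double-bond character, and C6-C7 drops to a single bond.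

Before any number is accepted, its terms need stating: unless something else is named, barriers are counted from the minimum at the reactant end of the path and given in electronic energy, in the gas phase, at B3LYP-D3(BJ)/def2-SVP. Bond orders are Wiberg bond orders in the IAO basis.

How far apart are H1 and H9 at the first point worth inspecting, and how firmly do C1 and C9 hold them there? 7% into the stretch of the path in which the bonds change, the electronic energy at B3LYP-D3(BJ)/def2-SVP in the gas phase stands at 34.8 kcal/mol above the minimum at the reactant end of the path; H1-H9 is 1.51 Å long (bond order 0.06), H1-C1 is 1.24 Å long (0.85), C9-H9 is 1.23 Å long (0.85).

Where, then, does the transition state lie? The transition state comes at 36% of the stretch of the path in which the bonds change. And how high is it? The calculation gives a 59.6 kcal/mol barrier in electronic energy above the minimum at the reactant end of the path at B3LYP-D3(BJ)/def2-SVP in the gas phase, and beside it stands a 63.1 kcal/mol barrier in electronic energy above the minimum at the reactant end of the path at ωB97M-V/def2-TZVP//B3LYP-D3(BJ)/def2-SVP in the gas phase.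

Now the two carbons that lose hydrogen. Does C1 let go of H1 before C9 lets go of H9? Along the path H1-C1 and C9-H9 change together. And at the saddle point itself, does either carbon have the lead? At the transition state, H1-C1 and C9-H9 are about equally far along.

A sceptic also wants the new bond checked. Does H1-H9 wait for H1-C1 to give way? Along the path H1-C1 and H1-H9 change together. How far have the three bonds gone at the transition state? At the transition state the three forming and breaking bonds stand, on average, at 50% of their change in bond order; under 40% counts as early and over 60% as late, so it is central; the per cent of the stretch measures something else, the place on the way.

Back to H1 and H9, with C1 and C9 beside them: how close do the two hydrogens stand at the last point inspected? 98% into the stretch of the path in which the bonds change, the electronic energy at B3LYP-D3(BJ)/def2-SVP in the gas phase stands at 34.6 kcal/mol above the minimum at the reactant end of the path; H1-H9 is 0.77 Å long (bond order 0.93), H1-C1 is 2.15 Å long (0.04), C9-H9 is 2.14 Å long (0.05). The path goes on beyond the point at 98% of that stretch: the energy there is still 19.6 kcal/mol above the minimum at the product end of the path. In the calculation the step carries a reaction energy that comes to 15.0 kcal/mol in electronic energy between the minima at the two ends of the path at B3LYP-D3(BJ)/def2-SVP in the gas phase.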